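The bonds to be made and broken stand in `c1cc[c:9]([N+:6]#[C-:2])c(-c2ncco2)c1>>c1cc[c:9]([C:2]#[N:6])c(-c2ncco2)c1`: C9-C2 forms and C9-N6 breaks.

The step drawn here, read from left to right, is a rearrangement of an isocyanide to a nitrile.

What does that ask of the atoms? C9 is a carbon of the benzene ring. On the left it carries N6, which bears a formal plus charge, and C2 stands at the outer end of the group with a formal minus charge. On the right C9 carries C2, N6 stands at the outer end, and neither atom bears a formal charge. C2 and N6 are joined by a triple bond in both drawings. The ring carbon next to C9 carries a five-membered ring with one nitrogen and one oxygen, and that ring is the same on both sides.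

Where were the structures of this step found? The saddle point and the minima on both sides were optimised at B3LYP-D3(BJ)/def2-SVP. Three further levels stand beside this one, and each of them is a single point on those geometries.

How high is the saddle point at the level of the geometries? What follows is electronic energy at B3LYP-D3(BJ)/def2-SVP in the gas phase wherever nothing else is named, with each barrier counted from the reactant at its lowest located minimum. For this step the calculation arrives at a barrier in electronic energy above the reactant at its lowest located minimum at B3LYP-D3(BJ)/def2-SVP in the gas phase that comes to 42.2 kcal/mol.

And how do the two sides of the reaction compare? The computed step comes with a -19.5 kcal/mol reaction energy in electronic energy between the separate, relaxed molecules of the two sides at B3LYP-D3(BJ)/def2-SVP in the gas phase.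

What comes out when the functional stays and the basis set changes? The atoms and the geometries remain as they are from here on, and only the level changes. This single point returns a barrier in electronic energy above the reactant at its lowest located minimum at B3LYP-D3(BJ)/6-31G(d)//B3LYP-D3(BJ)/def2-SVP in the gas phase that comes to 39.0 kcal/mol. For the two sides it gives a -21.6 kcal/mol reaction energy in electronic energy between the separate, relaxed molecules of the two sides at B3LYP-D3(BJ)/6-31G(d)//B3LYP-D3(BJ)/def2-SVP in the gas phase. Going from B3LYP-D3(BJ)/def2-SVP to B3LYP-D3(BJ)/6-31G(d)//B3LYP-D3(BJ)/def2-SVP, in electronic energy in the gas phase, lowers the barrier, counted from the reactant at its lowest located minimum, by 3.2 kcal/mol.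

What comes out when that basis set stays and a second functional takes over? Here the saddle point stands at a barrier in electronic energy above the reactant at its lowest located minimum at M06-2X/6-31G(d)//B3LYP-D3(BJ)/def2-SVP in the gas phase that comes to 38.2 kcal/mol. The two sides come to a -20.0 kcal/mol reaction energy in electronic energy between the separate, relaxed molecules of the two sides at M06-2X/6-31G(d)//B3LYP-D3(BJ)/def2-SVP in the gas phase. Going from B3LYP-D3(BJ)/def2-SVP to M06-2X/6-31G(d)//B3LYP-D3(BJ)/def2-SVP, in electronic energy in the gas phase, lowers the barrier, counted from the reactant at its lowest located minimum, by 4.1 kcal/mol.

And a third functional, on the basis set of the geometries' own level? The final single point yields a barrier in electronic energy above the reactant at its lowest located minimum at ωB97X-D/def2-SVP//B3LYP-D3(BJ)/def2-SVP in the gas phase that comes to 42.1 kcal/mol. Its figure for the two sides is a -19.2 kcal/mol reaction energy in electronic energy between the separate, relaxed molecules of the two sides at ωB97X-D/def2-SVP//B3LYP-D3(BJ)/def2-SVP in the gas phase. Going from B3LYP-D3(BJ)/def2-SVP to ωB97X-D/def2-SVP//B3LYP-D3(BJ)/def2-SVP, in electronic energy in the gas phase, moves the barrier, counted from the reactant at its lowest located minimum, by 0.1 kcal/mol, which counts as about the same.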